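Here are today's two cases, side by side on the board: the first reaction, `C[C@H:1]([CH:4]=O)[C@@H:12](C)[CH:6]=O>>C/[CH:1]=[CH:12]\C.O=[CH:4][CH:6]=O`, and the second reaction, `C[C:9](O)([NH:13][CH3:11])[CH3:7]>>C[C-:9](O)[NH+:13]=[CH2:11].[CH4:7]`. Take your time over both drawings, and follow the labels with your finger.

Start with the first reaction. What goes in? A dialdehyde: a saturated chain of four carbons with an aldehyde group at each end and a methyl group on each of the two inner carbons. The inner carbons are C1 and C12, joined to each other, and both are drawn as stereocentres. C1 carries the aldehyde carbon C4, and C12 carries the aldehyde carbon C6. Now read the right-hand side of the arrow. C1-C4 breaks and C12-C6 breaks, which takes both aldehyde groups off the chain. C6-C4 forms, so the two aldehyde carbons end up bonded to each other. C12-C1 rises to a double bond. The methyl groups ride along untouched, each on its own carbon. At the end there is an alkene with a methyl group on each end of the double bond, both drawn on one side of it, and a new dialdehyde of two carbons, its aldehyde groups bonded directly to each other. Count the atoms that take part: C1, C4, C6 and C12 are the reacting atoms, and at the transition state they form a ring of four atoms. The carbon-oxygen double bonds stand in the drawing on both sides of the arrow, and every hydrogen stays on the carbon that carries it at the start.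

All barriers here stand at ωB97M-V/def2-TZVP on geometries from B3LYP-D3(BJ)/def2-SVP in the gas phase; each barrier is counted from the minimum at the reactant end of the path. Zero-point and thermal terms come from a frequency calculation at B3LYP-D3(BJ)/def2-SVP, at 298.15 K. For the first reaction, in kcal/mol: 76.4 in electronic energy, 74.0 with zero-point energy, 73.7 as an enthalpy, 74.8 as a free energy (harmonic, 1 atm), 74.5 as a free energy (low modes after Grimme, 1 M).

Now turn to the second reaction. And what goes in here? An amino alcohol: a central carbon, C9, carries a hydroxyl group, two methyl groups and a nitrogen, N13. One of those methyl groups is labelled, and its carbon is C7. N13 in turn carries a hydrogen of its own and a methyl group, whose carbon is C11. H11 is one of the hydrogens on C11. Two bonds break: C9-C7 and C11-H11. C7-H11 forms, so H11 ends up on the methyl carbon that has left C9, and that carbon comes away as methane. The other product is drawn with a double bond from N13 to a methylene end, a formal plus on N13 and a formal minus on C9. The oxygen and its hydrogen sit on C9 on both sides of the arrow, and the unlabelled methyl group stays there too. Methane, the carbon-nitrogen double bond and the two formal charges are what stand at the end that were absent at the start.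

For the second reaction, in kcal/mol: 81.0 in electronic energy, 75.5 with zero-point energy, 75.9 as an enthalpy, 75.1 as a free energy (harmonic, 1 atm), 75.0 as a free energy (low modes after Grimme, 1 M). From 1 atm to 1 M neither free-energy barrier moves: in each reaction one species becomes one saddle point. The low modes' treatment after Grimme moves the first reaction's barrier by -0.3 and the second's by -0.1 kcal/mol in the last step, apart from the standard state.

Lay the two drawings next to each other now. Each reaction starts from a saturated molecule with methyl groups and oxygen on it, and in each two bonds break and one forms. The first reaction handles carbon-carbon bonds alone, while the second reaction breaks one carbon-carbon bond and one carbon-hydrogen bond and forms another carbon-hydrogen bond. The first reaction starts with two aldehyde groups and ends with two aldehyde groups and a carbon-carbon double bond, all uncharged. The second reaction starts with a hydroxyl group and an amine nitrogen and ends with formal charges on neighbouring atoms. Nitrogen appears in the second reaction alone. Look at the atoms at the changing bonds: in the second reaction a hydrogen is among the atoms whose bonds form or break, in the first reaction none is; both start from one molecule and end as more than one; the two are paired because their electronic barriers lie within 5.0 kcal/mol, their heavy atoms within three, they share no molecule and are not of one class.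

The second reaction's barrier is the higher by 4.6 kcal/mol in electronic energy; in free energy (low modes after Grimme, 1 M) no more than 1.0 kcal/mol lies between the two. Step by step, the first reaction's barrier less the second's changes by +3.1 with zero-point energy, by -0.7 on the way to enthalpy, by +1.9 on the way to free energy and by -0.2 kcal/mol in the last step: together +4.1 kcal/mol, from -4.6 kcal/mol in electronic energy to -0.5 kcal/mol in free energy (low modes after Grimme, 1 M); a plus raises the first reaction's barrier against the second's. Of the four steps zero-point energy moves the gap most; that step leads in 81 of every 100 pairs of this kind (a hydrogen at the changing bonds in one reaction alone; both from one molecule to more than one) chosen as this one is, computed alike, in which one step leads at all; zero-point energy and the step to enthalpy pull against each other. Zero-point energy shifts the second reaction's barrier by -5.5 and the first reaction's by -2.4 kcal/mol; the lower of the two steps is the second reaction's.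

C11-H11 sits in the methyl group that N13 carries, at the nitrogen end of the amino alcohol.

As drawn, the first reaction starts with ten bonds to hydrogen, the second with eleven. Above 2,500 cm-1 the first reaction has ten modes in the reactant and ten at the saddle point, the second eleven and ten; in both the first count equals the number of bonds to hydrogen atoms; C11-H11, the one bond to hydrogen that breaks in the second reaction, stands beside one such mode that is missing at its saddle point; the first reaction has no bond to hydrogen that breaks and keeps every such mode. The first reaction's zero-point step has +0.3 from the modes above 2,500 cm-1 and -2.7 kcal/mol from all other modes together, the second's -4.3 and -1.2 kcal/mol: the part of the modes above 2,500 cm-1 is the lower in the second reaction. As in 82 of 100 pairs of this kind, the reaction with a hydrogen among the atoms whose bonds form or break has the lower zero-point step; this share is counted over all pairs of the kind, and asks only which zero-point step is the lower. The modes above 2,500 cm-1 are the stretches of the bonds to hydrogen; in the second reaction the hydrogen whose bond breaks has no such stretch at the saddle point, and that stretch's zero-point energy comes off the barrier; of the gap of 4.6 kcal/mol that the modes above 2,500 cm-1 put between the two zero-point steps, all other modes together close 1.5 kcal/mol again.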